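I look at the drawing. `C[C@@H]1[C@@H](C(=O)N(C)C)[C@H:4]2[CH:2]=[CH:6][C@@H:3]1[N:7]=[N:5]2>>C[C@@H]1[C@@H](C(=O)N(C)C)[CH:4]=[CH:2][CH:6]=[CH:3]1.[N:7]#[N:5]`

C3 and C4 are the two bridgeheads. C3 holds N7, and C4 holds N5. The carbon next to C3 carries the methyl group. The carbon next to C4 carries the dimethylamide group. C2 and C6 share the double bond of the other bridge. I see two bonds that must break: C3-N7 and N5-C4. C4-C2 and C3-C6 rise to double bonds, C2-C6 drops to a single bond, and N7-N5 ends as the triple bond of dinitrogen.

The step drawn here, read from left to right, is a retro-Diels-Alder loss of dinitrogen from the bicyclic adduct of an azine and an alkene.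

Now the expectation from the structures alone. The forecaster reasoned that the two carbon-nitrogen bonds would be weak. It reasoned that both would break in concert, with much of the bonding kept at the saddle point. The forecaster thought the developing conjugation would assist and bring the barrier below that of a saturated analogue. The forecaster expected the reaction to release energy, with dinitrogen and a conjugated diene gained for the two lost carbon-nitrogen bonds.

I commit to one convention: unless something else is named, an energy here is an electronic energy at ωB97M-V/def2-TZVP on geometries from B3LYP-D3(BJ)/def2-SVP in the gas phase, and a barrier is counted from the reactant at its lowest located minimum. The calculation finds a 10.2 kcal/mol barrier in electronic energy above the reactant at its lowest located minimum at ωB97M-V/def2-TZVP//B3LYP-D3(BJ)/def2-SVP in the gas phase for this step. On the climb to the saddle point, the blind forecast of 22.0 kcal/mol for the barrier in electronic energy above the reactant at its lowest located minimum at ωB97M-V/def2-TZVP//B3LYP-D3(BJ)/def2-SVP in the gas phase was 11.8 kcal/mol too high.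

I move through the kinds of energy. With zero-point energy I get an 8.4 kcal/mol barrier in electronic energy with zero-point energy above the reactant at its lowest located minimum at ωB97M-V/def2-TZVP//B3LYP-D3(BJ)/def2-SVP in the gas phase. Enthalpy comes next, with an 8.6 kcal/mol barrier in enthalpy above the reactant at its lowest located minimum at ωB97M-V/def2-TZVP//B3LYP-D3(BJ)/def2-SVP in the gas phase. Free energy gives an 8.3 kcal/mol barrier in free energy (harmonic, 1 atm) above the reactant at its lowest located minimum at ωB97M-V/def2-TZVP//B3LYP-D3(BJ)/def2-SVP in the gas phase. The low modes after Grimme give an 8.3 kcal/mol barrier in free energy (low modes after Grimme, 1 atm) above the reactant at its lowest located minimum at ωB97M-V/def2-TZVP//B3LYP-D3(BJ)/def2-SVP in the gas phase.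

A standard state says at what pressure or concentration each species is counted when its free energy is quoted. The other standard state gives an 8.3 kcal/mol barrier in free energy (harmonic, 1 M) above the reactant at its lowest located minimum at ωB97M-V/def2-TZVP//B3LYP-D3(BJ)/def2-SVP in the gas phase, and with the low modes after Grimme I have an 8.3 kcal/mol barrier in free energy (low modes after Grimme, 1 M) above the reactant at its lowest located minimum at ωB97M-V/def2-TZVP//B3LYP-D3(BJ)/def2-SVP in the gas phase.

I keep the geometries and swap the method. With the saddle point and the minima on both sides kept as optimised at B3LYP-D3(BJ)/def2-SVP, the barrier in electronic energy above the reactant at its lowest located minimum in the gas phase comes to 6.7 kcal/mol at B3LYP-D3(BJ)/def2-SVP, 5.9 kcal/mol at B3LYP/6-31G(d), 5.5 kcal/mol at B3LYP-D3(BJ)/def2-TZVP, 11.6 kcal/mol at ωB97X-D/def2-SVP and 10.2 kcal/mol at ωB97M-V/def2-TZVP. I check each shift on its own. Going from B3LYP-D3(BJ)/def2-SVP to B3LYP/6-31G(d)//B3LYP-D3(BJ)/def2-SVP, in electronic energy in the gas phase, moves the barrier, counted from the reactant at its lowest located minimum, by 0.8 kcal/mol, which counts as about the same. Next, going from B3LYP-D3(BJ)/def2-SVP to B3LYP-D3(BJ)/def2-TZVP//B3LYP-D3(BJ)/def2-SVP, in electronic energy in the gas phase, lowers the barrier, counted from the reactant at its lowest located minimum, by 1.2 kcal/mol. Then, going from B3LYP-D3(BJ)/def2-SVP to ωB97X-D/def2-SVP//B3LYP-D3(BJ)/def2-SVP, in electronic energy in the gas phase, raises the barrier, counted from the reactant at its lowest located minimum, by 4.9 kcal/mol.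

I finish with where the step leads. The path gives a -39.8 kcal/mol reaction energy in electronic energy between the minima at the two ends of the path at ωB97M-V/def2-TZVP//B3LYP-D3(BJ)/def2-SVP in the gas phase. It also gives a -37.2 kcal/mol reaction energy in electronic energy between the minima at the two ends of the path at B3LYP-D3(BJ)/def2-SVP in the gas phase. The products give a -37.8 kcal/mol reaction energy in electronic energy between the separate, relaxed molecules of the two sides at ωB97M-V/def2-TZVP//B3LYP-D3(BJ)/def2-SVP in the gas phase. The blind forecast of -52.0 kcal/mol for the reaction energy in electronic energy between the separate, relaxed molecules of the two sides at ωB97M-V/def2-TZVP//B3LYP-D3(BJ)/def2-SVP in the gas phase was 14.2 kcal/mol too low.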